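`C[N:6]1[C:2](=[O:1])[C:7](=O)[C:4](Cl)=[C:5]1c1ccncc1`

Find the two bonds N6-C2 and C2-C7 in the reaction as drawn: `C[N:6]1[C:2](=[O:1])[C:7](=O)[C:4](Cl)=[C:5]1c1ccncc1>>C/[N:6]=[C:5](\c1ccncc1)[C:4](Cl)=[C:7]=O.[C-:2]#[O+:1]`. As drawn, from left to right, this step is a loss of carbon monoxide from a pyrrole-2,3-dione to an imidoylketene.

What stands on the left? One molecule, built round a five-membered ring of N6, C2, C7, C4 and C5. N6 carries a methyl group and is bonded to C2 and C5. C2 is a carbonyl carbon with its oxygen O1, and C7, bonded to it, is a carbonyl carbon too. C4 carries a chlorine atom and is joined to C5 by the ring's one carbon-carbon double bond. C5 carries a pyridine ring, attached through the ring carbon opposite the pyridine nitrogen.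

What stands on the right? Two molecules. N6-C2 and C2-C7 are both gone, and the five-membered ring with them. C2 and O1 alone make up one product, carbon monoxide, drawn with a minus charge on C2 and a plus charge on O1. C2-O1 rises to a triple bond.

Which bonds are new in the other product, the open chain? You find no bond between atoms that were unbonded on the left; what you find are changes of order. N6-C5 rises to a double bond, and this imine unit has the methyl group on its nitrogen and the pyridine ring on its carbon. C4-C5 drops to a single bond. C7-C4 rises to a double bond, and C7 keeps its own double bond to oxygen, which gives the ketene unit. The chlorine atom on C4 now stands on a ketene carbon, bonded to the imine carbon C5.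

Both levels are run on one set of geometries, from B3LYP-D3(BJ)/def2-SVP; the energies are electronic, in the gas phase; by reaction energy is meant the difference between the separate, relaxed molecules of the two sides. This step's reaction energy reads 41.8 kcal/mol at B3LYP/def2-SVP and 45.8 kcal/mol at B3LYP-D3(BJ)/def2-SVP; that is a shift of +4.0 kcal/mol. Among the 226 steps counted for this class, the shift has a median of +3.9 kcal/mol, eight of ten from +3.4 kcal/mol to +4.2 kcal/mol; this step, one of those counted, lies inside that span. Given a further step of the class, the class's rule gives that step's reaction energy at B3LYP-D3(BJ)/def2-SVP as the one at B3LYP/def2-SVP plus 3.9 kcal/mol, allowing 0.5 kcal/mol (how far that span reaches from its median); the margin tells how well the one level can stand in for the other in this class, not how accurate either is. Worked on this step, 41.8 kcal/mol plus 3.9 kcal/mol makes 45.7 kcal/mol; the value computed at B3LYP-D3(BJ)/def2-SVP is 45.8 kcal/mol; the difference, 0.1 kcal/mol, is inside the margin. On the same geometries the more reliable ωB97M-V/def2-TZVP gives this step a reaction energy of +35.4 kcal/mol.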